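Notes for later, starting with the groups at the reacting atoms as drawn. On the alkene `FC(F)[C:1]1=[CH:2]CCC1`, C1 carries a difluoromethyl group and C2 carries one hydrogen, and these two atoms are neighbours in a five-membered carbocycle. In the dipole `[CH2:9]=[NH+:7][CH2-:3]`, C9 and C3 are methylene ends, with N7 between them bearing one hydrogen and a formal positive charge, while C3 bears the formal negative charge. The product side is `FC(F)[C@@:1]12CCC[C@@H:2]1[CH2:3][NH:7][CH2:9]2`.

The step drawn here, read from left to right, is a 1,3-dipolar cycloaddition of an azomethine ylide to an alkene. The ring that holds the reacting double bond sits under the dipole's middle atom, and the group on that ring's reacting carbon points away from that atom.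

The product has two new bonds: C9-C1 forms and C3-C2 forms. C9-N7 drops to a single bond, and C1-C2 drops to a single bond. Neither formal charge appears in the product drawing, where N7 is a neutral nitrogen. The product is a bicycle: C1, C2, C3, N7 and C9 make up a new five-membered ring, which shares the C1-C2 bond with the carbocycle. C1 bears no hydrogen and has four carbon neighbours: the difluoromethyl carbon, C2, C9 and a ring methylene. C2 has three carbon neighbours, namely C1, C3 and a ring methylene, plus its hydrogen. C3 and C9 are methylene groups flanking N7. The drawing specifies the configuration at C1 and C2.

The energies are electronic, in the gas phase; reaction energies are differences between the separate, relaxed molecules of the two sides; one set of geometries, optimised at B3LYP-D3(BJ)/def2-SVP, serves both levels. This step's reaction energy is -60.5 kcal/mol at B3LYP/def2-SVP and -69.2 kcal/mol at B3LYP-D3(BJ)/def2-SVP: a shift of -8.7 kcal/mol. In this class, with 449 steps counted, the median shift is -8.0 kcal/mol, with eight of ten between -9.3 kcal/mol and -6.5 kcal/mol; this step is among those counted and lies inside that span. Given a further step of the class, take 8.0 kcal/mol off its reaction energy at B3LYP/def2-SVP to estimate the one at B3LYP-D3(BJ)/def2-SVP, with a margin of 1.5 kcal/mol (how far the span above reaches from its median); what the margin covers is the shift's spread among the counted steps, not the error of either level. Applied to this step, the rule turns -60.5 kcal/mol into -68.5 kcal/mol (less 8.0 kcal/mol); the calculation at B3LYP-D3(BJ)/def2-SVP has -69.2 kcal/mol; the difference, 0.7 kcal/mol, is inside the margin.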